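I read the reactant before anything else: `C[Si](C)(C)O[C@@H:4]1[CH:3]=[C:8](C(F)(F)F)[O:1]1`. It has a four-membered ring of one oxygen and three carbons. O1 joins C4 to C8, C3 joins C4 to C8 along the other side, and C3 and C8 share a double bond. C4 carries a hydrogen and the trimethylsilyloxy group. C3 carries a hydrogen. C8 carries the trifluoromethyl group. O1 therefore stands between the carbon with the silyloxy group and the carbon with the trifluoromethyl group.

Now the whole step as drawn: `C[Si](C)(C)O[C@@H:4]1[CH:3]=[C:8](C(F)(F)F)[O:1]1>>C[Si](C)(C)O/[CH:4]=[CH:3]/[C:8](C(F)(F)F)=[O:1]`.

As drawn, from left to right, this step is a four-electron ring opening of a 2H-oxete.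

I go through the bonds. O1-C4 breaks. O1-C8 rises to a double bond. C3-C4 rises to a double bond. C8-C3 drops to a single bond. The ring is gone, and an open chain stands in its place, with the silyloxy group on C4 and a carbonyl at C8 beside the trifluoromethyl group.

So what do I want to know? How high is the saddle point between these two ends? Which number do I call the barrier, when one saddle point can be quoted in several ways? How far does that number move when I change the method on the same structures? How far does it move when I change the medium? And where does the step land?

I fix the convention now. Barriers are counted from the reactant at its lowest located minimum; unless something else is named they are given in electronic energy, in the gas phase, at ωB97M-V/def2-TZVP//B3LYP-D3(BJ)/def2-SVP.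

The ring opening has a barrier of 11.2 kcal/mol above the reactant at its lowest located minimum, in electronic energy at ωB97M-V/def2-TZVP//B3LYP-D3(BJ)/def2-SVP in the gas phase.

I keep the structures and change the method. One set of structures, the saddle point and the minima on both sides as optimised at B3LYP-D3(BJ)/def2-SVP, gives a barrier in electronic energy above the reactant at its lowest located minimum in the gas phase of 8.5 kcal/mol at B3LYP-D3(BJ)/def2-SVP, 6.7 kcal/mol at B3LYP-D3(BJ)/def2-TZVP, 12.5 kcal/mol at M06-2X/6-311+G(d,p), 10.1 kcal/mol at PBE0-D3(BJ)/def2-TZVP and 11.2 kcal/mol at ωB97M-V/def2-TZVP.

Next I measure the shifts against the method that made the geometries. With the functional kept, from B3LYP-D3(BJ)/def2-SVP to B3LYP-D3(BJ)/def2-TZVP//B3LYP-D3(BJ)/def2-SVP the barrier, counted from the reactant at its lowest located minimum, falls by 1.8 kcal/mol; both barriers are in electronic energy in the gas phase. With another functional and basis, from B3LYP-D3(BJ)/def2-SVP to M06-2X/6-311+G(d,p)//B3LYP-D3(BJ)/def2-SVP the barrier, counted from the reactant at its lowest located minimum, rises by 4.0 kcal/mol; both barriers are in electronic energy in the gas phase. With a third pairing, from B3LYP-D3(BJ)/def2-SVP to PBE0-D3(BJ)/def2-TZVP//B3LYP-D3(BJ)/def2-SVP the barrier, counted from the reactant at its lowest located minimum, rises by 1.6 kcal/mol; both barriers are in electronic energy in the gas phase.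

The medium comes last, one solvent at a time. I begin with one model of the first solvent: at B3LYP-D3(BJ)/def2-SVP, in electronic energy, a conductor-like polarizable continuum model of acetonitrile in place of the gas phase lowers the barrier, counted from the reactant at its lowest located minimum, by 2.9 kcal/mol. A second model of that solvent gives its own figure: at B3LYP-D3(BJ)/def2-SVP, in electronic energy, the SMD (solvation model based on density) continuum model of acetonitrile in place of the gas phase lowers the barrier, counted from the reactant at its lowest located minimum, by 2.5 kcal/mol. I turn to the other solvent: at B3LYP-D3(BJ)/def2-SVP, in electronic energy, a conductor-like polarizable continuum model of toluene in place of the gas phase lowers the barrier, counted from the reactant at its lowest located minimum, by 1.6 kcal/mol. Its second model completes the set: at B3LYP-D3(BJ)/def2-SVP, in electronic energy, the SMD (solvation model based on density) continuum model of toluene in place of the gas phase lowers the barrier, counted from the reactant at its lowest located minimum, by 1.2 kcal/mol.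

Now I look at where the step leads.

The opening ends with a reaction energy of -30.2 kcal/mol between the minima at the two ends of the path, in electronic energy at B3LYP-D3(BJ)/def2-SVP in the gas phase.

The step closes on a reaction energy of -25.7 kcal/mol between the minima at the two ends of the path, in electronic energy at ωB97M-V/def2-TZVP//B3LYP-D3(BJ)/def2-SVP in the gas phase.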